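What barrier, what lengths of the changing bonds and what kind of transition state belong to the step `CCO[C:7](=[CH2:6])[CH2:2][S@+:3](C)[CH2-:8]>>CCO[C:7]([CH2:6][CH2:8][S:3]C)=[CH2:2]`?

The forecaster thought of C8 before anything else: this carbanionic carbon would be the nucleophilic end of the molecule and would reach over to the far alkene carbon C6. As drawn, from left to right, this step is a [2,3]-sigmatropic rearrangement of an allylic sulfonium or ammonium ylide.

As drawn, S3 is bonded to C2, to C8 and to a methyl group, with the formal positive charge on S3 and the formal negative charge on C8. C7 carries the ethoxy group and is double-bonded to C6. C6-C8 forms and C2-S3 breaks, C7-C2 rises to a double bond and C6-C7 drops to a single bond. At the transition state the reacting atoms make a ring of five atoms.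

The forecaster reasoned that the charge separation of the reactant would be erased in the neutral product. It concluded that the step should therefore be strongly downhill.

For the barrier, two effects were expected to pull against each other. The forecaster reasoned that the ethoxy group on C7 would donate electron density into the alkene and make C6 somewhat electron-rich. That should resist the attack of C8 and should raise the barrier a little compared with a bare allyl system. The forecaster judged that this effect should stay modest because the carbon-sulfur cleavage in a concerted step would supply driving force. It reasoned that an ylide carbon with no stabilizing substituent would be a highly reactive nucleophile and that this would keep the barrier low. The forecaster inferred a single figure for the barrier from these effects.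

At the transition state, C2-S3 should be stretched beyond a normal single bond. The forecaster expected C6-C8 to be still long at that point. The forecaster reasoned that the strong exothermicity and the reactive free ylide should make the transition state resemble the reactant more than the product. It concluded that the saddle point should be early.

The calculation now takes these questions in turn, the energy coming first. Unless something else is named, barriers are counted from the reactant at its lowest located minimum and given in electronic energy, in the gas phase, at ωB97M-V/def2-TZVP//B3LYP-D3(BJ)/def2-SVP. The calculation gives a barrier of 10.5 kcal/mol at ωB97M-V/def2-TZVP//B3LYP-D3(BJ)/def2-SVP in the gas phase, in electronic energy, above the reactant at its lowest located minimum. The blind forecast of 14.0 kcal/mol for the barrier in electronic energy above the reactant at its lowest located minimum at ωB97M-V/def2-TZVP//B3LYP-D3(BJ)/def2-SVP in the gas phase turned out 3.5 kcal/mol too high. For the whole step it yields a reaction energy of -55.9 kcal/mol at ωB97M-V/def2-TZVP//B3LYP-D3(BJ)/def2-SVP in the gas phase, in electronic energy, between the reactant and the product, each at its lowest located minimum.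

The saddle point carries a single imaginary frequency of 213i cm-1, and C6-C8 makes up 71% of the stretching of the two forming and breaking bonds in the imaginary mode. Its geometry places C6-C8 at 2.81 Å at the transition state. The forecast of 2.20 Å for C6-C8 turned out 0.61 Å too short. The path finishes with C6-C8 at 1.54 Å at the product end of the path. The breaking bond enters with C2-S3 at 1.99 Å at the reactant end of the path. The optimised saddle point has C2-S3 at 2.38 Å at the transition state. The forecast of 2.30 Å for C2-S3 turned out 0.08 Å too short, which counts as a hit.

How far have the bonds come? By bond order is meant the Wiberg bond order in the IAO basis, by charge the IAO charge, at B3LYP-D3(BJ)/def2-SVP. The forming link shows a C6-C8 bond order of 0.20 at the transition state, and the breaking link shows a C2-S3 bond order of 0.35. Along the three-carbon chain stand a C7-C2 bond order of 1.27 and a C6-C7 bond order of 1.58, while the link from sulfur to the ylide carbon has an S3-C8 bond order of 1.37.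

The ylide end of the reactant carries -0.77 e on C8 at the reactant end of the path and 0.71 e on S3. The same two atoms then hold -0.62 e on C8 at the transition state and 0.54 e on S3.

In terms of progress, C6-C8 stands at 17% of its change in bond order, and C2-S3 stands at 47% of its change in bond order. On average the two forming and breaking bonds stand at 32% of their change in bond order, with a synchronicity of 0.54 at the transition state. The blind forecast that the transition state would be early holds: the saddle point is early.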